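The question is which bonds change in `C[C@@H:2](c1ccoc1)[OH:9].C1CC[C:5](=[O:3])C1>>C[C:2](c1ccoc1)=[O:9].C1CC[CH:5]([OH:3])C1`, and how high the barrier of this step stands. H2-C5 and H9-O3 have to be made, and H2-C2 and O9-H9 have to be broken. That makes two bonds to form and two to break, all four of them to hydrogen.

The left-hand partner is the alcohol `C[C@H:2]([OH:9])c1ccoc1`. Its C2 carries a methyl group, a furan ring joined through a ring carbon that has no bond to the ring oxygen, the hydroxyl oxygen O9 with H9, and H2. The right-hand partner is the ketone `[O:3]=[C:5]1CCCC1`, a five-membered ring of carbon atoms in which C5 bears O3 by a double bond and the other four ring atoms are methylene groups.

Read across the arrow, H2 leaves C2 and ends on C5, and H9 leaves O9 and ends on O3. C2-O9 rises to a double bond. C5-O3 drops to a single bond. The products are the ketone `C[C:2](=[O:9])c1ccoc1` and the alcohol `OC1CCCC1`. An alcohol and a ketone go in, and a ketone and an alcohol come out. Nothing else is drawn on either side of the arrow, neither a metal nor a base, so the two hydrogens pass directly between the two partners in this step. The furan ring, the methyl group and the four methylene groups keep every bond as drawn. C2 is a stereocentre in the starting alcohol; in the product ketone that carbon carries three groups and the stereocentre is gone. The height of the barrier is what remains to be answered.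

No structure was relaxed in a solvent: each number there rests on single points at the gas-phase geometries and is set against the gas phase; energies are electronic, at B3LYP-D3(BJ)/def2-SVP, the barrier counted from the complex of the two partners; 0.5 kcal/mol or less counts as about the same. For this transfer of H2 and H9 the calculation finds a barrier of 32.2 kcal/mol in the gas phase. In the conductor-like model acetonitrile lowers the barrier by 0.8 kcal/mol and toluene lowers it by 0.3 kcal/mol: the second counts as about the same as in the gas phase. In SMD acetonitrile lowers the barrier by 0.8 kcal/mol and toluene lowers it by 0.2 kcal/mol: the second counts as about the same as in the gas phase. The conductor-like model and SMD lie within 0.5 kcal/mol of each other in the barrier, for each solvent. By charge is meant the IAO charge. The named atoms are C2 and O9 of the starting alcohol, C5 and O3 of the carbonyl group of the starting ketone, and the two moving hydrogens H2 and H9; at them H2-C5 and H9-O3 form, H2-C2 and O9-H9 break, C2-O9 rises to a double bond and C5-O3 drops to a single bond. Signs aside, the named atoms bear about as much charge at the transition state as at the reactant end of the path. In every 100 steps computed alike whose named atoms bear about as much charge, signs aside, at the transition state, acetonitrile in the conductor-like model lowers the barrier in 47, raises it in 18 and leaves it about the same in 35: this step belongs to the 47 with the lower barrier; in SMD acetonitrile lowers this step's barrier.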